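The step as drawn: `[H]/N=[C:2](/[NH2:8])[C:9]1(C)C[C:7]1=C>>[H]/N=[C:2]1/[NH2+:8][C:7](=C)C[C-:9]1C`. A carbon-nitrogen bond forms and a carbon-carbon bond breaks: this step and the other members of its class, steps that start from one molecule, taken from two public data sets and computed anew, share this pattern of bonds. In the steps of one class the same bonds change and the same ones share an atom; the members have at most 10 non-hydrogen atoms.

C7-N8 has to be made and C9-C7 has to be broken. The starting molecule is a methylenecyclopropane with an amidine attached: its three-membered carbon ring consists of C7, C9 and one ring methylene group. C7 carries an exocyclic methylene group through a double bond. C9 is a quaternary carbon, bonded to C7, the ring methylene group, a methyl group and the amidine carbon C2. C2 holds two nitrogens: an imine nitrogen with one hydrogen, and N8, an amino nitrogen with two hydrogens. In the reactant, the path from N8 to C7 runs through C2 and C9 and is three bonds long. The reactant is neutral as drawn. Breaking C9-C7 opens the three-membered ring, and the new C7-N8 bond closes a five-membered ring made up of C2, N8, C7, the ring methylene group and C9. N8 now bears a formal positive charge, and C9 bears a formal negative charge beside its methyl group. At the saddle point the reacting atoms form a ring of four atoms.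

Counted from the minimum at the reactant end of the path: electronic energies, gas phase, geometries from B3LYP-D3(BJ)/def2-SVP throughout. +0.2 kcal/mol: by so much this step's barrier moves from B3LYP/def2-SVP, 59.4 kcal/mol, to B3LYP-D3(BJ)/def2-SVP, 59.6 kcal/mol. The 297 steps of its class computed alike show -0.3 kcal/mol in the median for that change, eight of ten between -1.0 kcal/mol and +0.4 kcal/mol: this step lies inside that span. A small median move, -0.3 kcal/mol: the allowance is what to mind; for a next step computed alike expect the barrier at B3LYP-D3(BJ)/def2-SVP within 0.7 kcal/mol of its barrier at B3LYP/def2-SVP plus the class's median: of the steps counted, eight of ten or more bear that out. Left as it stands, this step's 59.4 kcal/mol at B3LYP/def2-SVP lies 0.2 kcal/mol from its barrier at B3LYP-D3(BJ)/def2-SVP; the class's median added gives a sum of 59.1 kcal/mol, 0.5 kcal/mol away: within the allowance; for this one step adding the median widens the miss. This step is one of the 297 steps counted.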